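The forecaster could see the two drawn structures, the bonds that change, the method and the medium. It could not see a single length, bond order or energy of the calculation. The starting material is `C#[C:5][N:1](O)[C:7](N)=[O:4]` and the product is `C#[C:5][O:4]/[C:7](N)=[N:1]/O`. In the starting material C5, the inner carbon of the ethynyl group, sits on N1, which also carries a hydroxyl group and is joined to the carbonyl carbon C7. C7 bears an amino group and the oxygen O4. In the product the ethynyl group sits on O4. So C5-O4 forms and N1-C5 breaks. Across the same step N1-C7 rises to a double bond, while C7-O4 drops to a single bond. The reacting atoms N1, C7, O4 and C5 close a ring of four atoms at the transition state.

From these drawings the forecaster reasoned that the ethynyl carbon would have to keep hold of N1 and O4 at once, through poor overlap. It expected such a shift of a carbon group to be difficult. The forecaster thought that a small alkynyl carbon with its in-plane pi system should ease the passage compared with an alkyl group, and on that ground it expected its figure for the climb to be the right size. The forecaster argued that the starting material would have the sounder bonding and that the product would be the poorer in energy. From there the forecaster concluded that the transition state should lie late. For the geometry it expected both partial bonds of the four-membered arrangement to be long, with the breaking bond guessed as the longer of the two.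

Now to the calculation, geometry to begin with. In the optimised starting material the bond to nitrogen appears as N1-C5 at 1.34 Å at the reactant end of the path. The saddle point then has N1-C5 at 1.66 Å at the transition state. The forecast of 1.98 Å for N1-C5 is 0.32 Å longer than the calculated value. The new bond to oxygen is found as C5-O4 at 1.52 Å, and it settles as C5-O4 at 1.31 Å at the product end of the path. On this distance, the blind forecast of 1.80 Å for C5-O4 at the transition state is 0.28 Å longer than the calculated value.

How far have the bonds come at that point? A word on definitions: the bond orders are of Wiberg's kind, in the IAO basis and the charges are IAO charges, at B3LYP-D3(BJ)/def2-SVP. The migrating carbon is tied to its two neighbours as C5-O4 with a bond order of 0.74 at the transition state and N1-C5 with a bond order of 0.63. The other two sides of the ring show N1-C7 with a bond order of 1.36 and C7-O4 with a bond order of 1.18. Put as progress, C5-O4 has made 67% of its change in bond order, and N1-C5 has made 45% of its change in bond order. On average the two forming and breaking bonds stand at 56% of their change in bond order. As to where the saddle point lies along the way, the blind forecast that the transition state would be late does not hold: the transition state is central. Besides, the path has a single stage.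

What remains is the energy. For the convention, what follows is electronic energy at ωB97M-V/def2-TZVP on geometries from B3LYP-D3(BJ)/def2-SVP in the gas phase wherever nothing else is named, with each barrier counted from the minimum at the reactant end of the path. The two ends of the path are separated by a 21.8 kcal/mol reaction energy in electronic energy between the minima at the two ends of the path at ωB97M-V/def2-TZVP//B3LYP-D3(BJ)/def2-SVP in the gas phase. To cross the four-membered saddle point the molecule faces a barrier in electronic energy above the minimum at the reactant end of the path at ωB97M-V/def2-TZVP//B3LYP-D3(BJ)/def2-SVP in the gas phase that comes to 64.5 kcal/mol. The blind forecast of 43.0 kcal/mol for the barrier in electronic energy above the minimum at the reactant end of the path at ωB97M-V/def2-TZVP//B3LYP-D3(BJ)/def2-SVP in the gas phase lies 21.5 kcal/mol under the calculated value.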